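`[H]/N=[C:2](\OC)[C:1](=[O:9])[NH:6]N`

Take N6-C2, C1-C2 and N6-C1, the bonds to be made and broken in `[H]/N=[C:2](\OC)[C:1](=[O:9])[NH:6]N>>[O+:9]#[C-:1].[H]/N=[C:2](\OC)[NH:6]N`. The steps of its class are taken from two public data sets and computed anew: those in which the same pattern of bonds between the same elements forms, breaks and changes in order. The reactant is one open-chain molecule, a hydrazide whose carbonyl carbon C1 is bonded to N6 and to C2 and carries O9 as its carbonyl oxygen. C2 is the carbon of an imidate: it bears a methoxy group and a double bond to a nitrogen that has one hydrogen on it. That nitrogen and the methoxy group are unlabelled and keep their bonds to C2 throughout. N6 is the hydrazide nitrogen next to the carbonyl, and it carries one hydrogen and an amino group. No atom of the reactant bears a formal charge as drawn. N6 and C2 are both bonded to C1 and have no bond to each other. In this step N6-C2 forms, C1-C2 breaks and N6-C1 breaks, so C1 leaves the chain with O9 still on it. C1-O9 is a double bond as drawn in the reactant and a triple bond as drawn in the carbon monoxide that is set free, with a formal plus charge on O9 and a formal minus charge on C1. The new bond in the other product, `[H]/N=[C:2](/[NH:6]N)OC`, is the direct link between N6 and C2, and C2 now bears N6 where it bore C1. At the saddle point C1, C2 and N6 make a ring of three atoms, and C1-O9 lies outside that ring. Counted from the minimum at the reactant end of the path: electronic energies, gas phase, geometries from B3LYP-D3(BJ)/def2-SVP throughout. At B3LYP/def2-SVP this step's barrier is 90.4 kcal/mol, at B3LYP-D3(BJ)/def2-SVP 89.9 kcal/mol: a move by -0.5 kcal/mol. Over 58 steps of the class, computed alike, that change has a median of -0.6 kcal/mol; its middle eight tenths run from -1.3 kcal/mol to -0.1 kcal/mol: this step lies inside that span. In eight of ten or more of these steps the class's median, added to the barrier at B3LYP/def2-SVP, gave the barrier at B3LYP-D3(BJ)/def2-SVP to within 0.7 kcal/mol: on a next step of the class computed alike allow for that much. On this step itself 90.4 kcal/mol with the median added gives 89.8 kcal/mol, 0.1 kcal/mol from the 89.9 kcal/mol at B3LYP-D3(BJ)/def2-SVP: within that allowance; without the median added the miss is 0.5 kcal/mol; this step is itself among the 58 steps counted.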